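`FC(F)S[C:7]([O:9][CH2:3][CH:8]=[CH2:5])=[S:4]`

Let us start with what has to happen: S4-C5 has to form and O9-C3 has to break. Here is the step as drawn, with the reacting atoms labelled: `FC(F)S[C:7]([O:9][CH2:3][CH:8]=[CH2:5])=[S:4]>>FC(F)S[C:7](=[O:9])[S:4][CH2:5][CH:8]=[CH2:3]`. The step drawn here, read from left to right, is a concerted [3,3] rearrangement of an O-allylic thiono compound to the S-allylic thiolo compound.

We read the left-hand side slowly. C7 carries three neighbours: S4 by a double bond, O9 by a single bond, and a second sulfur that holds the difluoromethyl group. O9 carries the three-carbon chain, C3 then C8 then C5, with the double bond of the chain between C8 and C5. Now the right-hand side. C7 has the same three neighbours, but its double bond goes to O9, and S4 is the atom that holds the chain, through C5. The double bond of the chain stands between C3 and C8.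

Besides S4-C5 and O9-C3, then, C7-O9 rises to a double bond, S4-C7 drops to a single bond, C3-C8 rises to a double bond and C8-C5 drops to a single bond. S4, C7, O9, C3, C8 and C5 are the reacting atoms, and at the transition state they form a ring of six atoms, in a chair.

Two conventions go up in the corner of the board. Unless something else is named, an energy here is an electronic energy at B3LYP-D3(BJ)/def2-SVP in the gas phase, and a barrier is counted from the minimum at the reactant end of the path. Charges are IAO charges and bond orders are Wiberg bond orders in the IAO basis.

Now we follow the path from the reactant end, keeping our eyes on the pair S4 and C5 and on the pair O9 and C3. At 26% of the stretch of the path in which the bonds change the electronic energy at B3LYP-D3(BJ)/def2-SVP in the gas phase is 20.9 kcal/mol above the minimum at the reactant end of the path, with S4-C5 at 2.74 Å (bond order 0.18), O9-C3 at 1.83 Å (0.51).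

Where does the transition state lie? The transition state comes at 31% of the stretch of the path in which the bonds change. How high is that point? The calculation gives a barrier of 21.2 kcal/mol above the minimum at the reactant end of the path, in electronic energy at B3LYP-D3(BJ)/def2-SVP in the gas phase. Right beside it stands a barrier of 26.3 kcal/mol above the minimum at the reactant end of the path, in electronic energy at ωB97M-V/def2-TZVP//B3LYP-D3(BJ)/def2-SVP in the gas phase.

How far have S4-C5 and O9-C3 come at that point? Early or late is judged here by the bond orders: on average the two forming and breaking bonds have come 38% of their way at the transition state (early under 40%, late over 60%), which makes it early; the place on the way, in per cent of the stretch, is a second measure.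

Do those two bonds change together or one after the other? Along the path S4-C5 lags behind O9-C3. On the path itself, O9-C3 reaches half of its change at 30% of the stretch of the path in which the bonds change, and S4-C5 reaches half of its change at 52% of that stretch. The path has a single stage.

We turn once more to S4-C5 and O9-C3. At 75% of the stretch of the path in which the bonds change the electronic energy at B3LYP-D3(BJ)/def2-SVP in the gas phase is 7.4 kcal/mol above the minimum at the reactant end of the path, with S4-C5 at 2.23 Å (bond order 0.72), O9-C3 at 2.43 Å (0.06).

At 75% of that stretch the path is not yet at its end: the energy there lies 19.4 kcal/mol above the minimum at the product end of the path. The step comes out with a reaction energy between the minima at the two ends of the path, in electronic energy at B3LYP-D3(BJ)/def2-SVP in the gas phase that comes to -12.0 kcal/mol.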